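Two bonds have to be made and one broken in `Cl[Si:9]Cl.C[SiH:6](C)c1cc(F)cc(F)c1>>C[Si:6](C)(c1cc(F)cc(F)c1)[SiH:9](Cl)Cl`: Si9-Si6 and Si9-H6 form, and Si6-H6 breaks.

On the left, Si9 carries two chlorine atoms and has no other neighbour. Si6 belongs to the other molecule, where it has four neighbours: two methyl groups, H6 and a phenyl ring with fluorine atoms at the two positions meta to Si6. On the right, Si9 has four neighbours: both chlorine atoms, the former H6 and Si6. Si6 again has four neighbours, with Si9 now standing where H6 stood, and it keeps its two methyl groups and its ring. The chlorine atoms stay on Si9 throughout. Every change in the drawing therefore lies among the three atoms Si6, Si9 and H6.

The step drawn here, read from left to right, is an insertion of a silylene into the Si-H bond of a hydrosilane.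

Following these three atoms along the path takes one scale for energies and one for bonds. What follows is electronic energy at B3LYP-D3(BJ)/def2-SVP in the gas phase, with each barrier counted from the complex of the two partners, wherever nothing else is named. Bond orders are Wiberg bond orders in the IAO basis and charges are IAO charges.

Where do Si9-Si6, Si9-H6 and Si6-H6 stand on the climb to the transition state, in length and in bond order? At 49% of the stretch of the path in which the bonds change, the electronic energy at B3LYP-D3(BJ)/def2-SVP in the gas phase is 22.1 kcal/mol above the complex of the two partners, with Si9-Si6 at 2.52 Å (bond order 0.40), Si9-H6 at 1.75 Å (0.46), Si6-H6 at 1.62 Å (0.47).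

Where does the transition state lie? The transition state lies at 64% of the stretch of the path in which the bonds change.

How high is that saddle point? The climb to it comes out as a 24.7 kcal/mol barrier at B3LYP-D3(BJ)/def2-SVP in the gas phase, in electronic energy, above the complex of the two partners. Beside it stands a 19.7 kcal/mol barrier at ωB97M-V/def2-TZVP//B3LYP-D3(BJ)/def2-SVP in the gas phase, in electronic energy, above the complex of the two partners.

The three bonds in question are still Si9-Si6, Si9-H6 and Si6-H6. How far have they come at the transition state, taken as a set, and is that transition state early, central or late? Early or late is judged here by the bond orders: on average the three forming and breaking bonds have come 60% of their way at the transition state (early under 40%, late over 60%), which makes it central; the place on the way, in per cent of the stretch, is a second measure. Along the path the bonds change in one stage.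

Beyond the transition state, the same three bonds are the ones to read again. What lengths and bond orders do they show near the close of the stretch? At 97% of the stretch of the path in which the bonds change, the electronic energy at B3LYP-D3(BJ)/def2-SVP in the gas phase is 11.8 kcal/mol above the complex of the two partners, with Si9-Si6 at 2.35 Å (bond order 0.83), Si9-H6 at 1.53 Å (0.86), Si6-H6 at 2.37 Å (0.04).

The point at 97% of that stretch is not the path's end: its energy stands 37.6 kcal/mol above the minimum at the product end of the path. The step as drawn has a -25.8 kcal/mol reaction energy at B3LYP-D3(BJ)/def2-SVP in the gas phase, in electronic energy, between the minima at the two ends of the path.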